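`CC(C)(C)O[C:5](=[CH2:8])[CH2:6][Se@@:2](C)=[O:7]`

What does replacing the tert-butoxy group on C5 with a 3-chlorophenyl group do to the barrier of this rearrangement at selenium, and to its transition state?

The tert-butoxy member is drawn as `CC(C)(C)O[C:5](=[CH2:8])[CH2:6][Se@@:2](C)=[O:7]>>CC(C)(C)O[C:5]([CH2:8][O:7][Se:2]C)=[CH2:6]`, the 3-chlorophenyl member as `C[Se@:2]([CH2:6][C:5](c1cccc(Cl)c1)=[CH2:8])=[O:7]>>C[Se:2][O:7][CH2:8][C:5](c1cccc(Cl)c1)=[CH2:6]`. In both, Se2 carries a methyl group and O7 and is joined to C6, and C6 and C8 are bonded to C5. C8-O7 forms and C6-Se2 breaks, while C8-C5 and Se2-O7 drop to single bonds and C5-C6 rises to a double bond. The reacting atoms form a ring of five atoms at the transition state. The varied group stands on C5, which keeps its three neighbours, next to C6 and C8, the two carbons where a bond is lost and a bond is made.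

The forecaster pictured the alkene as the nucleophilic partner toward the oxygen on selenium, probably mistakenly, since that electron-rich oxygen is usually the nucleophile in this rearrangement. On that picture, a lone-pair donor on C5 should make C8 more nucleophilic and should help the positive character at C5 and C6 as selenium departs, though the forecaster was probably wrong about C6, as a donor on the middle carbon of an allyl unit does not conjugate with a charge at its ends. The forecaster judged the tert-butoxy group to be exactly such a donor. The 3-chlorophenyl ring was thought to be at best a weak conjugating group, and its meta chlorine should leave the alkene less electron rich. The forecaster concluded that the tert-butoxy member would have the lower barrier, and it guessed how large the gap would be.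

For what comes next, unless the sentence names something else, read every energy as electronic energy at ωB97M-V/def2-TZVP on geometries from B3LYP-D3(BJ)/def2-SVP in the gas phase and every barrier as measured from the reactant at its lowest located minimum. The blind forecast that the tert-butoxy member would have the lower barrier does not hold: the barrier in electronic energy above the reactant at its lowest located minimum at ωB97M-V/def2-TZVP//B3LYP-D3(BJ)/def2-SVP in the gas phase for the 3-chlorophenyl member, 17.2 kcal/mol, is lower than that for the tert-butoxy member, 23.6 kcal/mol. As to the size of the gap, the blind forecast of 3.0 kcal/mol for the gap by which the tert-butoxy member would lie below the other, both barriers taken in electronic energy above the reactant at its lowest located minimum at ωB97M-V/def2-TZVP//B3LYP-D3(BJ)/def2-SVP in the gas phase, came out 9.4 kcal/mol too large. In the calculation, the barrier in electronic energy above the reactant at its lowest located minimum at ωB97M-V/def2-TZVP//B3LYP-D3(BJ)/def2-SVP in the gas phase of the 3-chlorophenyl member lies 6.4 kcal/mol below that of the tert-butoxy member. On the geometries' own level, the barrier in electronic energy above the reactant at its lowest located minimum at B3LYP-D3(BJ)/def2-SVP in the gas phase for the tert-butoxy member, 13.4 kcal/mol, is higher than that for the 3-chlorophenyl member, 10.2 kcal/mol.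

The transition states come next. By bond order is meant the Wiberg bond order in the IAO basis, by charge the IAO charge, at B3LYP-D3(BJ)/def2-SVP. Starting from the two drawn bonds, at the transition state of the tert-butoxy member, C8-O7 is less advanced than C6-Se2. Across the pair, the two members are about the same in the mean share of their change in bond order that the two forming and breaking bonds have made, the charge on C6 and the charge on O7, all at the transition state. As to how evenly the two bonds change, the synchronicity at the transition state of the tert-butoxy member, 0.76, is smaller than that at the transition state of the 3-chlorophenyl member, 0.85. Where the step ends, the reaction energy in electronic energy between the reactant and the product, each at its lowest located minimum at ωB97M-V/def2-TZVP//B3LYP-D3(BJ)/def2-SVP in the gas phase for the 3-chlorophenyl member, -13.9 kcal/mol, is lower than that for the tert-butoxy member, -12.8 kcal/mol.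

The selenium atom at the breaking bond is Se2, and the charge on Se2 at the transition state of the tert-butoxy member, 0.73 e, is more negative than that at the transition state of the 3-chlorophenyl member, 0.77 e. The carbon that receives O7 is C8, and the charge on C8 at the transition state of the 3-chlorophenyl member, -0.17 e, is more positive than that at the transition state of the tert-butoxy member, -0.21 e. Does the charge on C8 go along with the barrier in this pair?

In this pair the lower barrier in electronic energy above the reactant at its lowest located minimum at ωB97M-V/def2-TZVP//B3LYP-D3(BJ)/def2-SVP in the gas phase goes with the less negative charge on C8 at the transition state.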